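Let us put the two partners on the board as they stand at the reactant end, every bond still as drawn. On the left we have `C/[N+:6]([O-:1])=[CH:9]/C1CC1`. It carries a formally negative oxygen O1 on a formally positive nitrogen N6, and N6 is double-bonded to C9, the carbon that bears the cyclopropyl ring. On the right we have `NC(=O)[CH:4]=[CH2:7]`, where C4 carries the amide group and C7 is the free methylene end of the double bond.

Now the product, `C[N:6]1[O:1][CH2:7][C@H:4](C(N)=O)[C@@H:9]1C1CC1`. It is a five-membered ring. Reading one drawing against the other, we see what has to happen. C9-C4 forms. O1-C7 forms. C9-N6 drops to a single bond, and C4-C7 drops to a single bond as well. The arrangement we follow is the exo one, with the amide partner s-trans.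

What do we want to know as we walk along? How do the two new contacts stand at the start of the stretch? Where on the way does the transition state come, and how high is it? Does the path pass through one stage or several? And where does each new bond reach its midpoint?

Two conventions go up in the corner of the board. For anything we say about bonding, the bond orders are of Wiberg's kind, in the IAO basis and the charges are IAO charges. For the energies, the level is B3LYP-D3(BJ)/def2-SVP in the gas phase and the energies are given in electronic energy, unless something else is named; a barrier is counted from the complex of the two partners.

We start with the two gaps that are to close, the carbon-carbon one and the oxygen-carbon one. In the calculation, at 1% of the stretch of the path in which the bonds change the electronic energy at B3LYP-D3(BJ)/def2-SVP in the gas phase is 3.6 kcal/mol above the complex of the two partners, with C9-C4 at 2.84 Å (bond order 0.04), O1-C7 at 2.50 Å (0.09).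

Next we look for the top of the profile. On its location, the transition state comes at 54% of the stretch of the path in which the bonds change. There we look again at the same two contacts: at 54% of the stretch of the path in which the bonds change the electronic energy at B3LYP-D3(BJ)/def2-SVP in the gas phase is 14.8 kcal/mol above the complex of the two partners, with C9-C4 at 2.23 Å (bond order 0.36), O1-C7 at 1.97 Å (0.45). As for its character, judged by how far the bond changes have come, the transition state is central.

The height is the next thing to write down. The computed profile has a 14.8 kcal/mol barrier in electronic energy above the complex of the two partners at B3LYP-D3(BJ)/def2-SVP in the gas phase. On the same geometries, a second calculation gives a 17.3 kcal/mol barrier in electronic energy above the complex of the two partners at ωB97M-V/def2-TZVP//B3LYP-D3(BJ)/def2-SVP in the gas phase.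

What about the overall form of the path? Here the path runs in one stage.

Then the midpoints of the two new bonds, each taken on its own. For the carbon-carbon contact, C9-C4 is half changed at 63% of the stretch of the path in which the bonds change. For the oxygen-carbon contact, O1-C7 is half changed at 58% of that stretch.

Finally we go to the product end and ask what the ring looks like there, with the same two distances in view. On that side, at 99% of the stretch of the path in which the bonds change the electronic energy at B3LYP-D3(BJ)/def2-SVP in the gas phase is 10.9 kcal/mol below the complex of the two partners, with C9-C4 at 1.69 Å (bond order 0.87), O1-C7 at 1.50 Å (0.91).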